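A: In `N#CC[C:1]#[C:5][CH2:8][O:2][S:6]c1ccccc1` a cyanomethyl group sits on C1, at one end of the alkyne C1-C5. C5 carries the methylene carbon C8, C8 carries O2, and O2 is bonded to S6, which bears a phenyl ring.

B: And the other member?

A: `Fc1c(F)c(F)c([C:1]#[C:5][CH2:8][O:2][S:6]c2ccccc2)c(F)c1F` has the same chain with a pentafluorophenyl group on C1. That is the one change. It stands directly on an atom that gains a bond.

B: What happens to the chain?

A: The reaction as drawn is `N#CC[C:1]#[C:5][CH2:8][O:2][S:6]c1ccccc1>>N#CC[C:1](=[C:5]=[CH2:8])[S@:6](c1ccccc1)=[O:2]`. C1-S6 forms and C8-O2 breaks, and the reacting atoms make a ring of five atoms at the transition state.

B: What would one expect from the group on C1?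

A: The forecaster reasoned that sulfur would push electron density into C1 and leave negative character there at the transition state. It reasoned that a ring attached straight to C1 would soak up that charge. The forecaster expected the cyanomethyl group to act only weakly through its saturated methylene. It expected the pentafluorophenyl member to have the lower barrier, and it guessed a size for the gap. Unless something else is named, an energy here is an electronic energy at ωB97M-V/def2-TZVP on geometries from B3LYP-D3(BJ)/def2-SVP in the gas phase and a barrier is counted from the minimum at the reactant end of the path. Concerning the order of the two members, the blind forecast that the pentafluorophenyl member would have the lower barrier does not hold: the barrier in electronic energy above the minimum at the reactant end of the path at ωB97M-V/def2-TZVP//B3LYP-D3(BJ)/def2-SVP in the gas phase for the cyanomethyl member, 22.1 kcal/mol, is lower than that for the pentafluorophenyl member, 26.2 kcal/mol. The blind forecast of 2.5 kcal/mol for the gap by which the pentafluorophenyl member would lie below the other, both barriers taken in electronic energy above the minimum at the reactant end of the path at ωB97M-V/def2-TZVP//B3LYP-D3(BJ)/def2-SVP in the gas phase, came out 6.6 kcal/mol too large.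

B: What does the change do to the barrier?

A: In the calculation, the barrier in electronic energy above the minimum at the reactant end of the path at ωB97M-V/def2-TZVP//B3LYP-D3(BJ)/def2-SVP in the gas phase of the cyanomethyl member lies 4.1 kcal/mol below that of the pentafluorophenyl member.

B: Now the transition states. What do they look like?

A: The bond orders are of Wiberg's kind, in the IAO basis, at B3LYP-D3(BJ)/def2-SVP. The transition state is central in both members.

B: C1 carries the changed group. How far has C1-S6 come?

A: C1-S6 has made 47% of its change in bond order at the transition state of the cyanomethyl member, and C1-S6 has made 42% of its change in bond order at the transition state of the pentafluorophenyl member.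

B: And the bond that breaks, C8-O2?

A: The share of its change in bond order that C8-O2 has made at the transition state of the cyanomethyl member, 55%, is smaller than that at the transition state of the pentafluorophenyl member, 61%.

B: What is the mean over the two bonds?

A: The mean share of their change in bond order that the two forming and breaking bonds have made at the transition state of the pentafluorophenyl member, 52%, and that at the transition state of the cyanomethyl member, 51%, are about the same.

B: How evenly do they change?

A: The synchronicity at the transition state of the pentafluorophenyl member, 0.82, is smaller than that at the transition state of the cyanomethyl member, 0.92.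

B: Where does the step end?

A: In `[CH2:8]=[C:5]=[C:1](CC#N)[S@@:6](=[O:2])c1ccccc1` and `[CH2:8]=[C:5]=[C:1](c1c(F)c(F)c(F)c(F)c1F)[S@:6](=[O:2])c1ccccc1`, each with S6 bonded to C1 and doubly bonded to O2. For this pair, the reaction energy in electronic energy between the minima at the two ends of the path at ωB97M-V/def2-TZVP//B3LYP-D3(BJ)/def2-SVP in the gas phase for the cyanomethyl member, -2.4 kcal/mol, is lower than that for the pentafluorophenyl member, 2.4 kcal/mol.

B: And the barriers at the level of the geometries?

A: The calculation gives a barrier of 20.5 kcal/mol in electronic energy above the minimum at the reactant end of the path at B3LYP-D3(BJ)/def2-SVP in the gas phase for the cyanomethyl member, beside a barrier of 24.3 kcal/mol in electronic energy above the minimum at the reactant end of the path at B3LYP-D3(BJ)/def2-SVP in the gas phase for the pentafluorophenyl member. By experiment this kind of rearrangement runs downhill, even where a calculation makes it uphill: in solution, propargylic sulfenates as a rule turn wholly into the allenyl sulfoxides.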